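`O=C1CC[N+:4](=[CH2:5])[N-:1]1.COC[CH:8]=[CH2:3]>>COC[C@H:8]1[CH2:5][N:4]2CCC(=O)[N:1]2[CH2:3]1`

`O=C1CC[N+:4](=[CH2:5])[N-:1]1.C1CC1[CH:8]=[CH2:3]>>O=C1CC[N:4]2[CH2:5][C@@H:8](C3CC3)[CH2:3][N:1]12`

The pair shown is made of two reactions of a single class: each time, from left to right as drawn, a 1,3-dipolar cycloaddition of an azomethine imine to an alkene.

One group separates the two reactions: the methoxymethyl member has a methoxymethyl group on C8, and the cyclopropyl member has a cyclopropyl group on C8. On the left-hand side of each stand two molecules. One, common to both members, is a five-membered ring made of a carbonyl carbon, two methylene carbons and the neighbouring nitrogens N1 and N4. N1 bears a formal negative charge, and N4 bears a formal positive charge and a double bond to the outer methylene carbon C5. The other molecule is the alkene, with its double bond between C8 and the terminal carbon C3. On the right-hand side of each stands one molecule, with two five-membered rings that share the nitrogens N1 and N4. The new ring runs N1, C3, C8, C5, N4. Two bonds form, C5-C8 and N1-C3. C5-N4 drops to a single bond, C8-C3 drops to a single bond, and the formal charges on N1 and N4 are gone. The changed group is bonded directly to C8 on both sides, an atom whose bonds change. On the left-hand side it is next to C3; on the right-hand side it is next to C5 and C3.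

Right-hand side less left-hand side, taken between the separate, relaxed molecules of the two sides: that is either member's reaction energy; gas phase and electronic energy are common to the four reaction energies; at neither level is a structure relaxed again: reactants and products stand as optimised at B3LYP-D3(BJ)/def2-SVP; two reaction energies within 1.0 kcal/mol of each other are too close to call; otherwise the more negative one is named as the lower.

The reaction energies at B3LYP-D3(BJ)/def2-SVP are -44.6 kcal/mol (the methoxymethyl member) and -41.9 kcal/mol (the cyclopropyl member): a difference of 2.7 kcal/mol, and the methoxymethyl member lies lower.

At ωB97M-V/def2-TZVP the reaction energy of the methoxymethyl member is -46.6 kcal/mol and that of the cyclopropyl member -44.5 kcal/mol; the two differ by 2.1 kcal/mol, with the methoxymethyl member the lower.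

The difference, the cyclopropyl member's reaction energy less the methoxymethyl member's, is itself a reaction energy: that of a formal exchange, the cyclopropyl member's reaction run forwards and the methoxymethyl member's run backwards.

Between B3LYP-D3(BJ)/def2-SVP and ωB97M-V/def2-TZVP the shifts in reaction energy are -2.0 kcal/mol for the methoxymethyl member, -2.6 kcal/mol for the cyclopropyl member; with its sign, the difference is +2.7 kcal/mol before and +2.1 kcal/mol after the change, 0.6 kcal/mol apart.

From 303 reactions of this class 288 pairs were formed and counted: by size, reaction energies shift by 2.0 kcal/mol in the median and differences change by 0.5 kcal/mol; eight in ten differences change by no more than 1.0 kcal/mol; of 200 pairs with a lower member at B3LYP-D3(BJ)/def2-SVP, that member is still the lower at ωB97M-V/def2-TZVP in 180, the other one in none, and the call is too close in 20; the pairs counted for the class include this pair.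

Given a further pair from this class, carry the difference at B3LYP-D3(BJ)/def2-SVP over unchanged; eight times out of ten the difference at ωB97M-V/def2-TZVP lies within 1.0 kcal/mol of that; the lower member stays the lower in 180 of 200 pairs that can be ranked; one reaction energy alone shifts by 2.0 kcal/mol in the median, at least double the 0.5 kcal/mol of a difference; the counts compare one setting with the other and give no verdict on either level.

The rule, applied to this pair, misses by 0.6 kcal/mol, within the 1.0 kcal/mol allowed; the ranking is the same both times: the methoxymethyl member lies lower at B3LYP-D3(BJ)/def2-SVP and at ωB97M-V/def2-TZVP.

How often such an estimate holds was counted on some computed cases of the class; for further cases it may hold less often.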